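`COC(=O)[C:7]#[N+:8][N-:1]C.CC[C:5](C)=[CH2:6]`

Two bonds have to be made in this step, C7-C5 and N1-C6, and no bond is drawn as breaking outright. Here is the reaction as drawn: `COC(=O)[C:7]#[N+:8][N-:1]C.CC[C:5](C)=[CH2:6]>>CC[C@:5]1(C)[C:7](C(=O)OC)=[N:8][N:1](C)[CH2:6]1`.

As drawn, from left to right, this step is a 1,3-dipolar cycloaddition of a nitrile imine to an alkene.

Take the left-hand partner from the ester end. C7 carries the ester group and is drawn with a triple bond to N8, N8 carries the positive charge, and N1 carries the negative charge and a methyl group. The other partner is a plain alkene: C5 carries a methyl group and an ethyl group, and C6 is a bare methylene end. C7 has to bond to C5 and N1 has to bond to C6, so the chain C7, N8, N1 gets tied at both ends to the two alkene carbons.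

In the drawn product the ring has five atoms, in the order C5, C7, N8, N1, C6. C5 is a quaternary carbon, with the methyl group, the ethyl group and two ring bonds. The ester group stays on C7 and the methyl group stays on N1. C5-C6 drops to a single bond. C7-N8, drawn triple on the left, is drawn double on the right, and N1-N8 is drawn single on both sides. Both formal charges of the left-hand partner are gone in the drawn product.

The drawing puts no price on any of this, so the calculation has to speak. In what comes, unless something else is named, an energy here is an electronic energy at B3LYP-D3(BJ)/def2-SVP in the gas phase and a barrier is counted from the complex of the two partners. Also, the charges are IAO charges and the bond orders are of Wiberg's kind, in the IAO basis.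

Where does the transition state lie? 32% of the stretch of the path in which the bonds change lies before the transition state. The atoms to watch are C7 and C5 on one side, N1 and C6 on the other. 32% into the stretch of the path in which the bonds change, the electronic energy at B3LYP-D3(BJ)/def2-SVP in the gas phase stands at 11.5 kcal/mol above the complex of the two partners; C7-C5 is 2.35 Å long (bond order 0.24), N1-C6 is 2.42 Å long (0.21).

What does the climb cost? The calculation gives a barrier that comes to 11.5 kcal/mol above the complex of the two partners, in electronic energy at B3LYP-D3(BJ)/def2-SVP in the gas phase. Beside it stands a barrier that comes to 14.2 kcal/mol above the complex of the two partners, in electronic energy at ωB97M-V/def2-TZVP//B3LYP-D3(BJ)/def2-SVP in the gas phase.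

How far have the two forming bonds come at the transition state? Early or late is judged here by the bond orders: on average the two forming bonds have come 23% of their way at the transition state (early under 40%, late over 60%), which makes it early; the place on the way, in per cent of the stretch, is a second measure. The path has a single stage.

Now the same pair, C7-C5 and N1-C6, at a second point of the path. 74% into the stretch of the path in which the bonds change, the electronic energy at B3LYP-D3(BJ)/def2-SVP in the gas phase stands at 11.7 kcal/mol below the complex of the two partners; C7-C5 is 1.83 Å long (bond order 0.79), N1-C6 is 1.98 Å long (0.71). The point at 74% of that stretch is not the path's end: its energy stands 49.0 kcal/mol above the minimum at the product end of the path. The step carries a -60.7 kcal/mol reaction energy between the minima at the two ends of the path, in electronic energy at B3LYP-D3(BJ)/def2-SVP in the gas phase.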